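`C[C:1]#[CH:7].C1CCC([S:4][OH:2])C1>>C/[CH:1]=[CH:7]/[S@:4](C1CCCC1)=[O:2]`

`C[C:1]#[CH:7].COC(=O)c1ccc([S:4][OH:2])cc1>>COC(=O)c1ccc([S@@:4](/[CH:7]=[CH:1]/C)=[O:2])cc1`

The two reactions shown share their class: either one, taken from left to right as drawn, is a syn addition of a sulfenic acid to an alkyne over five centres, giving the vinyl sulfoxide.

Both the cyclopentyl member and the 4-(methoxycarbonyl)phenyl member use the same alkyne on the left-hand side: propyne, in which C1 carries the methyl group and C7 is the terminal carbon with its own hydrogen. The second molecule on the left-hand side is in each case a sulfenic acid: sulfur S4 carries the oxygen O2, and O2 carries H2. On the right-hand side of each member stands one molecule, a vinyl sulfoxide, in which C7 is bonded to S4 and C1 carries the former H2 beside its methyl group.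

Two bonds form, the same in both members: C1-H2 and C7-S4. One bond is gone: O2-H2. C1-C7 is a triple bond on the left-hand side and a double bond on the right-hand side. The sulfur-oxygen bond is drawn single on the left-hand side and double on the right-hand side.

The one group that is changed is the group on S4. In the cyclopentyl member it is a saturated five-membered carbon ring, joined to S4 through one ring carbon. In the 4-(methoxycarbonyl)phenyl member it is a benzene ring, also joined to S4 through one ring carbon, with a methyl ester at the opposite ring position. On both sides of each reaction this group sits directly on S4, an atom whose bonds change. The ester group is separated from S4 by the benzene ring.

Lower means more negative or less positive, and a lower member is named only where the two differ by more than 1.0 kcal/mol; the reaction energies compared come from the single level B3LYP-D3(BJ)/def2-SVP, for the gas phase; the four numbers rest on the structures optimised at B3LYP-D3(BJ)/def2-SVP, on which the harmonic frequencies are computed at the same level; right-hand side less left-hand side, taken between the separate, relaxed molecules of the two sides: that is either member's reaction energy; each free energy is that of ideal gases at 1 atm and 298.15 K; a product that is one molecule has less free motion than the two reactants had, and only the free energy counts that loss of entropy. The cyclopentyl member has a reaction energy of -27.7 kcal/mol in electronic energy, the 4-(methoxycarbonyl)phenyl member one of -22.2 kcal/mol: a difference of 5.5 kcal/mol, and the cyclopentyl member lies lower. Taken in free energy, the reaction energy is -13.2 kcal/mol in the cyclopentyl member's case and -8.2 kcal/mol in the 4-(methoxycarbonyl)phenyl member's; the two differ by 5.0 kcal/mol, with the cyclopentyl member the lower. Run the 4-(methoxycarbonyl)phenyl member's reaction forwards and the cyclopentyl member's backwards, on paper: the energy of that exchange is the 4-(methoxycarbonyl)phenyl member's reaction energy less the cyclopentyl member's. As the kind of energy changes, the cyclopentyl member's reaction energy shifts by +14.5 kcal/mol, the 4-(methoxycarbonyl)phenyl member's by +14.0 kcal/mol; the difference between the two changes by 0.5 kcal/mol, from +5.5 kcal/mol to +5.0 kcal/mol. Within the class (217 counted pairs from 172 reactions), the median shift of a reaction energy is 14.9 kcal/mol in size, the median change of a difference 0.4 kcal/mol; eight in ten differences change by 0.8 kcal/mol or less; a lower member is named in electronic energy in 144 pairs; in free energy that member stays lower in 135, gives way in none, and the call is too close in 9; that count includes this pair. If a further pair from the class is to be judged, estimate the difference in free energy by the one in electronic energy; eight times out of ten the two lie within 0.8 kcal/mol; of the 144 ranked pairs the ranking survives in 135; single reaction energies are shifted at least twice as much, 14.9 kcal/mol against 0.4 kcal/mol in the median; the accuracy of the harmonic treatment is not what these counts test. This pair's own difference changes by 0.5 kcal/mol between the two settings, within the rule's 0.8 kcal/mol; in electronic energy as in free energy, the lower reaction energy belongs to the cyclopentyl member.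

How often such an estimate holds was counted on some computed cases of the class; for further cases it may hold less often.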